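`[CH2:1]=[S+:3][O-:2].C/[CH:5]=[CH:9]\CO>>C[C@H:5]1[CH2:1][S:3][O:2][C@H:9]1CO`

`[CH2:1]=[S+:3][O-:2].C/[CH:5]=[CH:9]\c1cccc([N+](=O)[O-])c1>>C[C@H:5]1[CH2:1][S:3][O:2][C@H:9]1c1cccc([N+](=O)[O-])c1`

Each of the two reactions drawn here, read from left to right, is a 1,3-dipolar cycloaddition of a sulfine (a thiocarbonyl oxide) to an alkene.

Common to the hydroxymethyl member and the 3-nitrophenyl member is the sulfine, a three-atom chain in which the methylene carbon C1 is double-bonded to the sulfur S3. S3, drawn with a positive formal charge, carries the oxygen O2, drawn with a negative one. Also common is the carbon-carbon double bond C5-C9 of the alkene, with a methyl group on C5. The methyl group and the substituent on C9 are drawn cis. In each reaction the two ends of the sulfine add across the alkene: C1-C5 forms and O2-C9 forms. C1-S3 drops to a single bond, and C5-C9 drops to a single bond. The one group that is changed sits on C9, an atom that gains a bond. In the hydroxymethyl member it is a methylene carbon bearing a hydroxyl group, so the alcohol oxygen stands on the carbon next to C9. In the 3-nitrophenyl member it is a benzene ring attached directly to C9 through a ring carbon, with the nitro group meta to that attachment. Each product is a saturated five-membered ring running through C1, S3, O2, C9 and C5 and back to C1, with sulfur and oxygen adjacent and neither S3 nor O2 formally charged. C5 and C9 are stereocentres in the products, C5 holding the methyl group and C9 the changed group.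

Every barrier below is an electronic energy in the gas phase; each structure is the one optimised at B3LYP-D3(BJ)/def2-SVP, whatever the level of its energy; gaps of 1.0 kcal/mol or less are left uncalled; a barrier means, for both members, the height above the separated molecules. The members are compared by their exo transition states, and the endo ones are left out.

For the hydroxymethyl member the barrier at B3LYP-D3(BJ)/def2-SVP is 4.0 kcal/mol, for the 3-nitrophenyl member it is 9.5 kcal/mol: the two lie 5.5 kcal/mol apart, and the hydroxymethyl member has the lower barrier.

At ωB97M-V/def2-TZVP the barrier is 15.2 kcal/mol for the hydroxymethyl member and 21.2 kcal/mol for the 3-nitrophenyl member: the hydroxymethyl member has the lower barrier, by 6.0 kcal/mol.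

Set against B3LYP-D3(BJ)/def2-SVP, ωB97M-V/def2-TZVP moves the hydroxymethyl member's barrier by +11.2 kcal/mol and the 3-nitrophenyl member's by +11.7 kcal/mol; with its sign, as the 3-nitrophenyl member's barrier less the hydroxymethyl member's, the gap reads +5.5 kcal/mol and then +6.0 kcal/mol: a move of 0.5 kcal/mol.

For the 457 pairs counted in this class, which 357 reactions make up, the sizes of the moves have these medians: 11.6 kcal/mol for a barrier, 0.7 kcal/mol for a gap; for eight of ten gaps the move is 1.2 kcal/mol or less; of the 309 pairs with a called gap at B3LYP-D3(BJ)/def2-SVP the order is the same at ωB97M-V/def2-TZVP for 261, the other way round for none and too close to call for 48; the class's count takes in this pair too.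

As for a further pair of this class, what the gap is at B3LYP-D3(BJ)/def2-SVP serves as the estimate at ωB97M-V/def2-TZVP, and eight of ten stay within 1.2 kcal/mol of that; a barrier by itself moves by 11.6 kcal/mol in the median, at least twice as far as a gap (0.7 kcal/mol); what is counted is what the change of level does to a pair's gap, not the error of either level.

Worked on this pair: a move of 0.5 kcal/mol, within the allowance of 1.2 kcal/mol; the hydroxymethyl member has the lower barrier at B3LYP-D3(BJ)/def2-SVP and at ωB97M-V/def2-TZVP alike: the order holds.

How often such an estimate holds was counted on some computed cases of the class; for further cases it may hold less often.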